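How high is the barrier of the step `CO[C:2](=O)[C@@:6]1(C)[CH:3]=[CH:9][C:8](N(C)C(C)=O)=[CH:1]1>>CO[C:2](=O)[C@@H:3]1[C:6](C)=[CH:1][C:8](N(C)C(C)=O)=[CH:9]1`, and what does its transition state look like?

The forecaster could see the structures, the bonds that change, the level and the medium; it could see no number of the calculation.

Read the drawing before anything else. The reactant is a five-membered carbon ring. C6 is its one saturated ring carbon, and it bears a methyl group and the ester group, whose carbonyl carbon is C2. The ring holds double bonds between C3 and C9 and between C8 and C1. C3 is a ring neighbour of C6, and C8 carries the nitrogen of an amide group. In the product C2 is attached to C3, which now bears a hydrogen, and the methyl group remains on C6. C2-C6 breaks and C2-C3 forms in the same step. C6-C1 and C9-C8 each rise to a double bond, while C3-C9 and C8-C1 each drop to a single bond.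

The step drawn here, read from left to right, is a [1,5]-sigmatropic shift of an acyl group around a cyclopentadiene ring.

The forecaster pictured C2 shared between C6 and C3 in a bridged arrangement. It reasoned that the empty orbital of the carbonyl could accept electron density from the diene. The forecaster argued that the amide nitrogen on C8 would push density toward the bridge. The forecaster thought that the methyl group on C6 would help, because the product should be somewhat more stable than the reactant. The forecaster concluded that these points would ease the barrier and named a value for it. The forecaster reasoned that a step only mildly downhill should have a nearly symmetric bridge. It expected both partial bonds to be long, with the breaking one slightly shorter than the forming one. The transition state was expected to lie centrally along the path.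

Height comes first. Unless something else is named, an energy here is an electronic energy at ωB97M-V/def2-TZVP on geometries from B3LYP-D3(BJ)/def2-SVP in the gas phase, and a barrier is counted from the reactant at its lowest located minimum. The path runs in one stage. On the geometries optimised at B3LYP-D3(BJ)/def2-SVP, the saddle point's and those of the minima on both sides, the barrier in electronic energy above the reactant at its lowest located minimum in the gas phase comes to 27.2 kcal/mol at B3LYP-D3(BJ)/def2-SVP, 27.5 kcal/mol at B3LYP-D3(BJ)/6-31G(d), 28.4 kcal/mol at M06-2X/def2-TZVP, 28.8 kcal/mol at ωB97X-D/def2-SVP and 29.9 kcal/mol at ωB97M-V/def2-TZVP. The blind forecast of 28.0 kcal/mol for the barrier in electronic energy above the reactant at its lowest located minimum at ωB97M-V/def2-TZVP//B3LYP-D3(BJ)/def2-SVP in the gas phase lies 1.9 kcal/mol under the calculated value and counts as a hit.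

The surrounding medium enters next. Going from the gas phase to the SMD (solvation model based on density) continuum model of acetonitrile at B3LYP-D3(BJ)/def2-SVP, in electronic energy, moves the barrier, counted from the reactant at its lowest located minimum, by 0.2 kcal/mol, which counts as about the same. Going from the gas phase to the SMD (solvation model based on density) continuum model of toluene at B3LYP-D3(BJ)/def2-SVP, in electronic energy, moves the barrier, counted from the reactant at its lowest located minimum, by 0.1 kcal/mol, which counts as about the same. Between the two sides of the step stands a reaction energy in electronic energy between the separate, relaxed molecules of the two sides at ωB97M-V/def2-TZVP//B3LYP-D3(BJ)/def2-SVP in the gas phase that comes to -2.9 kcal/mol.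

Now the geometry at the saddle point. The breaking bond starts from a C2-C6 distance of 1.53 Å at the reactant end of the path and passes through a C2-C6 distance of 1.91 Å at the transition state. The forecast of 2.15 Å for C2-C6 is 0.24 Å longer than the calculated value. The forming bond has as its goal a C2-C3 distance of 1.52 Å at the product end of the path and stands at a C2-C3 distance of 1.91 Å at the transition state. The forecast of 2.25 Å for C2-C3 is 0.34 Å longer than the calculated value. Set side by side, C2-C3 at the transition state, 1.91 Å, and C2-C6, 1.91 Å, are about the same.

How far have the bonds come? Bond orders are Wiberg bond orders in the IAO basis and charges are IAO charges, at B3LYP-D3(BJ)/def2-SVP. The forming bond carries a bond order of 0.42 for C2-C3 at the transition state and the breaking bond a bond order of 0.43 for C2-C6. The ring carries a bond order of 1.32 for C6-C1 and a bond order of 1.36 for C9-C8. It also carries a bond order of 1.38 for C3-C9 and a bond order of 1.39 for C8-C1. C2-C3 has covered 44% of the way to its product bond order, and C2-C6 has covered 55% of the way to its product bond order. On average the two forming and breaking bonds stand at 49% of their change in bond order. The blind forecast that the transition state would be central holds: the saddle point is central.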